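Question: for the step `C[C:5](O)([CH:4]=O)[C:7](N)=[O:3]>>C/[C:5](O)=[C:7](/N)[O:3][CH:4]=O`, how high is the barrier, and what does the transition state look like?

The forecaster thought at once of an acyl migration across three atoms. In the reactant `C[C:5](O)([CH:4]=O)[C:7](N)=[O:3]` the formyl carbon C4 is bonded to the quaternary carbon C5, which also carries a methyl group, a hydroxy group and the amide carbon C7. In the product `C/[C:5](O)=[C:7](/N)[O:3][CH:4]=O` the same formyl carbon is bonded to O3, the former amide oxygen. C5-C4 breaks and C4-O3 forms. C5-C7 rises to a double bond, and C7-O3 drops to a single bond. The reacting atoms C5, C7, O3 and C4 make up a ring of four atoms, with C4 bridging between its old partner and its new one.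

The forecaster pictured a lone pair on O3 attacking C4 while the electrons of the breaking bond would flow toward C7. It reasoned that the substituents should help somewhat. The hydroxy group was thought to steady positive character at C5. The amino group on C7 was expected to make O3 a good nucleophile. The formyl carbon was expected to accept the incoming oxygen readily. Against this, the forecaster argued that cleaving a strong carbon-carbon single bond inside so small a ring would be costly, and it expected no escape into free fragments. A high barrier was therefore expected. The forecaster assumed that reactant and product would lie close in energy, and it inferred that the transition state should be central. Both partial bonds were expected to be long. The breaking bond was expected to be the longer of the two.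

Now the geometry. The reactant has C5-C4 at 1.54 Å at the reactant end of the path. The calculation gives for the saddle point C4-O3 at 1.66 Å and C5-C4 at 2.08 Å at the transition state. The new bond settles in the product, with C4-O3 at 1.36 Å at the product end of the path.

How far has each bond changed at that point? A word on definitions is needed: the charges are IAO charges and the bond orders are of Wiberg's kind, in the IAO basis, at B3LYP-D3(BJ)/def2-SVP. The calculation gives a C5-C4 bond order of 0.39 at the transition state and a C4-O3 bond order of 0.58. The two bonds that only shift in order show a C5-C7 bond order of 1.20 and a C7-O3 bond order of 1.24. In terms of progress, C5-C4 has covered 59% of the way to its product bond order, and C4-O3 has covered 55% of the way to its product bond order. On their relation, C5-C4 and C4-O3 are about equally far along at the transition state. The calculation also gives a synchronicity of 0.97 at the transition state, and along the path the bonds change in one stage.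

The charges tell how the migrating carbon and its partners respond. The reactant carries a charge of 0.26 e on C4 at the reactant end of the path, a charge of 0.14 e on C5 and a charge of -0.49 e on O3. The saddle point carries a charge of 0.30 e on C4 at the transition state, a charge of 0.05 e on C5 and a charge of -0.41 e on O3.

Then the energies, with their convention: unless something else is named, an energy here is an electronic energy at ωB97M-V/def2-TZVP on geometries from B3LYP-D3(BJ)/def2-SVP in the gas phase, and a barrier is counted from the minimum at the reactant end of the path. The calculation gives a barrier of 49.7 kcal/mol in electronic energy above the minimum at the reactant end of the path at ωB97M-V/def2-TZVP//B3LYP-D3(BJ)/def2-SVP in the gas phase. For the step as a whole it gives a reaction energy of 20.2 kcal/mol in electronic energy between the minima at the two ends of the path at ωB97M-V/def2-TZVP//B3LYP-D3(BJ)/def2-SVP in the gas phase. At this level the step is more uphill than the forecaster had assumed.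

The verdicts follow item by item. On the height of the saddle point: the blind forecast of 38.0 kcal/mol for the barrier in electronic energy above the minimum at the reactant end of the path at ωB97M-V/def2-TZVP//B3LYP-D3(BJ)/def2-SVP in the gas phase came out 11.7 kcal/mol too low. On the new bond to oxygen: the blind forecast of 1.95 Å for C4-O3 at the transition state came out 0.29 Å too long. On the bond being cleaved: the forecast of 2.05 Å for C5-C4 came out 0.03 Å too short, which counts as a hit. On the place of the saddle point along the path: the blind forecast that the transition state would be central holds: this is a central transition state.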